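Study note on one step: `C(=O)(c1cnc2C(N(c3ccccc3)C)=CC[C@@H:4](C)n2c1=O)O.c12c(cccc1)C([N:5](C2=O)[O:1])=O>>n1cc(c(=O)n2[C:4](CC=C(c21)N(C)c1ccccc1)C)C(=O)O.C1(c2c(C(=O)[N:5]1[OH:1])cccc2)=O`.

First thought on seeing the structures: the electrophilic, oxygen-centred phthalimide oxyl should pull the tertiary hydrogen H4 off C4 and leave a carbon radical in the partly saturated ring. In kind, the step is a hydrogen atom transfer to the phthalimide N-oxyl radical. The forecaster was given the drawings, the bonds that change, the method and what was asked, but no number.

The forecaster expected a driving force close to zero. It reasoned that the oxygen-hydrogen bond in the hydroxy imide would be fairly weak for its kind, because the oxyl radical would be stabilised by its nitrogen neighbour. Tertiary substitution and the adjacent nitrogen should activate C4-H4. The forecaster judged that this nitrogen's lone pair would be largely committed to the pyrimidinone carbonyl system, so it should help less than an amine would. It reasoned that the methylene group kept C4 from being allylic, so the radical should gain no direct delocalisation. The electron-withdrawing ring should also slightly disfavour an electrophilic oxyl through polar effects. A roughly thermoneutral or mildly uphill step was expected. The forecaster reasoned that contacts between the bound partners would be partly lost as they aligned nearly linearly. That should put the barrier a little above this radical's intrinsic value.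

For the geometry, a near-thermoneutral transfer should leave H4 about evenly shared in bond-order terms. The forecaster reasoned that an oxygen-hydrogen bond was intrinsically shorter than a carbon-hydrogen bond, so H4-O1 should stay numerically shorter than C4-H4. A slightly uphill step should shift the geometry modestly toward the product.

Now the calculation. The scale is gas-phase electronic energy, from the two partners' complex. The neural network potential OrbMol v2 supplied the geometries and energies. The potential imitates ωB97M-V with def2-TZVPD. Every electronic energy carries a correction from a small network trained on similar steps at the potential's target DFT level.

The step comes out with a reaction energy of 12.1 kcal/mol, between the path's two minima, the products staying together as one complex. At this level, and between these minima, the step lies further uphill than the forecaster expected. For its height, the calculation arrives at a 28.7 kcal/mol barrier. The blind guess of 15.0 kcal/mol for the barrier ended up 13.7 kcal/mol too low. A single arrangement and conformer of the partners was followed, and a lower one may exist.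

On to the geometry, beginning with the oxyl itself: the structures have N5-O1 of length 1.25 Å at the start of the path, then N5-O1 at 1.33 Å in the transition state, then N5-O1 at 1.36 Å at the product end.

The bond that breaks appears as C4-H4 at 1.09 Å at the path's start, then as C4-H4 at 1.37 Å at the transition state. The guess of 1.31 Å for C4-H4 lay 0.06 Å too short.

For the new bond, the product has H4-O1 measuring 0.98 Å at the path's product end, and the saddle point shows H4-O1 measuring 1.19 Å at the saddle point. The guess of 1.20 Å for H4-O1 ended up 0.01 Å too long. Zero-point energy is not part of the electronic energies, while a hydrogen moves in this step. The drawing leaves out a hydrogen bond from the former H4 to a carbonyl oxygen (three bonds from C4), present at the end.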